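In `N#C[C:8]1=[CH:11][C@@H:6]2[CH:10]=[CH:2][C@@:5]1(Cl)[CH2:4][CH2:7]2>>N#C[c:8]1[c:5](Cl)[cH:2][cH:10][cH:6][cH:11]1.[CH2:7]=[CH2:4]`, two bonds have to break, C5-C4 and C6-C7, and no bond between separate atoms has to form. C5 and C6 are the bridgeheads of the reactant. Three bridges run between them: C2 and C10, joined by a double bond; C11 and C8, joined by a double bond; and the saturated pair C4 and C7. C5 carries the chlorine and C8 carries the cyano group. Once both bonds are gone, C4 and C7 leave as an alkene, and C7-C4 rises to a double bond. The atoms C5, C2, C10, C6, C11 and C8 make up the six-membered ring of the arene, with the chlorine on C5 and the cyano group on C8.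

The step drawn here, read from left to right, is a retro-Diels-Alder loss of an alkene from a bicyclooctadiene to an arene.

Where do the structures come from? The saddle point and the minima on both sides were optimised at B3LYP-D3(BJ)/def2-SVP in gas phase. Every other level named below is a single point on those same structures. What does each of those levels give for the barrier? What does each give for the reaction energy? And how far does each barrier stand from the barrier at the geometry's own level?

The barrier comes first. Unless something else is named, an energy here is an electronic energy at B3LYP-D3(BJ)/def2-SVP in the gas phase and a barrier is counted from the reactant at its lowest located minimum. For the geometry's own level, the calculation arrives at a barrier of 29.3 kcal/mol at B3LYP-D3(BJ)/def2-SVP in the gas phase, in electronic energy, above the reactant at its lowest located minimum. A first single point supplies a barrier of 35.3 kcal/mol at M06-2X/6-31G(d)//B3LYP-D3(BJ)/def2-SVP in the gas phase, in electronic energy, above the reactant at its lowest located minimum. A second single point supplies a barrier of 36.7 kcal/mol at ωB97X-D/6-311+G(d,p)//B3LYP-D3(BJ)/def2-SVP in the gas phase, in electronic energy, above the reactant at its lowest located minimum. Exchanging the basis set on that functional leaves the step with a barrier of 36.1 kcal/mol at ωB97X-D/def2-TZVP//B3LYP-D3(BJ)/def2-SVP in the gas phase, in electronic energy, above the reactant at its lowest located minimum. A final single point, under another functional, brings a barrier of 36.2 kcal/mol at ωB97M-V/def2-TZVP//B3LYP-D3(BJ)/def2-SVP in the gas phase, in electronic energy, above the reactant at its lowest located minimum.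

What separates the two ends of the path, the bicyclooctadiene on the left and the arene with the alkene on the right? The geometry's own level assigns the step a reaction energy of -0.5 kcal/mol at B3LYP-D3(BJ)/def2-SVP in the gas phase, in electronic energy, between the separate, relaxed molecules of the two sides. The first single point assigns it a reaction energy of 5.8 kcal/mol at M06-2X/6-31G(d)//B3LYP-D3(BJ)/def2-SVP in the gas phase, in electronic energy, between the separate, relaxed molecules of the two sides. From the second comes a reaction energy of 3.3 kcal/mol at ωB97X-D/6-311+G(d,p)//B3LYP-D3(BJ)/def2-SVP in the gas phase, in electronic energy, between the separate, relaxed molecules of the two sides. The exchanged basis set yields a reaction energy of 0.6 kcal/mol at ωB97X-D/def2-TZVP//B3LYP-D3(BJ)/def2-SVP in the gas phase, in electronic energy, between the separate, relaxed molecules of the two sides. The final single point yields a reaction energy of 3.5 kcal/mol at ωB97M-V/def2-TZVP//B3LYP-D3(BJ)/def2-SVP in the gas phase, in electronic energy, between the separate, relaxed molecules of the two sides.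

How far, then, does each single point stand from the geometry's own level for the barrier? For the first of them, from B3LYP-D3(BJ)/def2-SVP to M06-2X/6-31G(d)//B3LYP-D3(BJ)/def2-SVP the barrier, counted from the reactant at its lowest located minimum, rises by 6.0 kcal/mol; both barriers are in electronic energy in the gas phase. For the second, from B3LYP-D3(BJ)/def2-SVP to ωB97X-D/6-311+G(d,p)//B3LYP-D3(BJ)/def2-SVP the barrier, counted from the reactant at its lowest located minimum, rises by 7.4 kcal/mol; both barriers are in electronic energy in the gas phase. With the basis set exchanged, from B3LYP-D3(BJ)/def2-SVP to ωB97X-D/def2-TZVP//B3LYP-D3(BJ)/def2-SVP the barrier, counted from the reactant at its lowest located minimum, rises by 6.8 kcal/mol; both barriers are in electronic energy in the gas phase. For the final single point, from B3LYP-D3(BJ)/def2-SVP to ωB97M-V/def2-TZVP//B3LYP-D3(BJ)/def2-SVP the barrier, counted from the reactant at its lowest located minimum, rises by 6.9 kcal/mol; both barriers are in electronic energy in the gas phase.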